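`C1CC1[N+:7](=[CH2:2])[O-:5].O=C(C(F)(F)F)[CH:6]=[CH2:3]`

Two bonds have to be made here: C2-C6 forms and O5-C3 forms. Nothing is broken outright. What pays for the new bonds is the unsaturation of both partners. C2-N7 drops to a single bond, and C6-C3 drops to a single bond as well.

The first partner is `C1CC1[N+:7](=[CH2:2])[O-:5]`. Its methylene carbon C2 is doubly bonded to the positively charged N7, which carries a cyclopropyl group and the negatively charged O5. The second partner is `O=C(C(F)(F)F)[CH:6]=[CH2:3]`, a vinyl group whose inner carbon C6 is attached to a carbonyl bearing a trifluoromethyl group, with C3 as the free methylene end. C2 joins C6, O5 joins C3, and the ring of `O=C(C(F)(F)F)[C@H:6]1[CH2:2][N:7](C2CC2)[O:5][CH2:3]1` closes, with the trifluoroacetyl group on the carbon next to C2. At the saddle point the reacting atoms form a ring of five atoms, in the exo arrangement, with the enone s-cis.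

How high is the climb to that saddle point? And what does the number become when another level is applied to the same optimised structures? A word on conventions comes before any energy: the level is B3LYP-D3(BJ)/def2-SVP in the gas phase and the energies are given in electronic energy, unless something else is named; a barrier is counted from the separated molecules.

For the climb itself, on the geometries optimised at B3LYP-D3(BJ)/def2-SVP, the saddle point's and those of the minima on both sides, the barrier in electronic energy above the separated molecules in the gas phase comes to 1.8 kcal/mol at B3LYP-D3(BJ)/def2-SVP, 9.3 kcal/mol at B3LYP/6-31G(d), 1.5 kcal/mol at B3LYP-D3(BJ)/6-31G(d) and 5.7 kcal/mol at B3LYP-D3(BJ)/def2-TZVP.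

Now the reaction energies, in the same order of levels. The geometry's own level returns a -27.9 kcal/mol reaction energy in electronic energy between the separate, relaxed molecules of the two sides at B3LYP-D3(BJ)/def2-SVP in the gas phase. Next stands a -23.3 kcal/mol reaction energy in electronic energy between the separate, relaxed molecules of the two sides at B3LYP/6-31G(d)//B3LYP-D3(BJ)/def2-SVP in the gas phase. Then the calculation has a -29.5 kcal/mol reaction energy in electronic energy between the separate, relaxed molecules of the two sides at B3LYP-D3(BJ)/6-31G(d)//B3LYP-D3(BJ)/def2-SVP in the gas phase. The fourth value is a -21.5 kcal/mol reaction energy in electronic energy between the separate, relaxed molecules of the two sides at B3LYP-D3(BJ)/def2-TZVP//B3LYP-D3(BJ)/def2-SVP in the gas phase.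

What remains is how each barrier stands against that of the geometry's own level. Going from B3LYP-D3(BJ)/def2-SVP to B3LYP/6-31G(d)//B3LYP-D3(BJ)/def2-SVP, in electronic energy in the gas phase, raises the barrier, counted from the separated molecules, by 7.4 kcal/mol. Going from B3LYP-D3(BJ)/def2-SVP to B3LYP-D3(BJ)/6-31G(d)//B3LYP-D3(BJ)/def2-SVP, in electronic energy in the gas phase, moves the barrier, counted from the separated molecules, by 0.3 kcal/mol, which counts as about the same. Going from B3LYP-D3(BJ)/def2-SVP to B3LYP-D3(BJ)/def2-TZVP//B3LYP-D3(BJ)/def2-SVP, in electronic energy in the gas phase, raises the barrier, counted from the separated molecules, by 3.8 kcal/mol. Outside that comparison, ωB97M-V/def2-TZVP, which benchmarks usually find more accurate, gives this step a reaction energy of -32.1 kcal/mol on the same geometries.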